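The forecaster could see the two drawn molecules, the bonds that change, the level and the medium. It could see no energy, no length and no bond order from the calculation. The whole step is `CC(=O)[N-:3][N+:4](C)=[CH2:2].C1CC1[C:5]#[CH:7]>>CC(=O)[N:3]1[N:4](C)[CH2:2][CH:7]=[C:5]1C1CC1`.

What stands in the drawings? Partner A is `[CH2:2]=[N+:4](C)[N-:3]C(C)=O`, which bears C2, N3 and N4, and partner B is `[CH:7]#[C:5]C1CC1`, which bears C5 and C7. In partner A the methylene carbon C2 is doubly bonded to the positively charged N4, which carries a methyl group, and N4 is joined to the negatively charged N3, which carries an acetyl group. In partner B the triple bond joins C7, which bears a hydrogen, to C5, which bears the cyclopropyl ring. C2-C7 forms and N3-C5 forms, so a five-membered ring closes. The product is `CC(=O)N1C(C2CC2)=CCN1C`.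

Which of the two new bonds should be the shorter one at the saddle point? The forecaster reasoned that the acetyl group takes electron density from N3 and makes that end of partner A less nucleophilic. It reasoned that C2 is the electrophilic end. The cyclopropyl group was thought to support a developing positive charge on C5 and to make C7 the more nucleophilic carbon of the triple bond. The forecaster therefore expected C2 and C7 to be noticeably closer to each other than N3 and C5.

How high should the barrier be, and where should the saddle point lie? The forecaster argued that partner A is reactive, that partner B is unactivated though somewhat enriched in electrons, and that there is no strong push-pull pairing. A moderate barrier was expected from this. The forecaster pictured neither new bond as far along and the triple bond as only partly bent, and it guessed a central position.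

Now the geometry. The optimised saddle point has C2-C7 at 2.11 Å at the transition state. On this carbon-carbon distance, the forecast of 2.18 Å for C2-C7 came out 0.07 Å too long, which counts as a hit. The other contact appears as N3-C5 at 2.55 Å. The forecast of 2.42 Å for N3-C5 came out 0.13 Å too short, which counts as a hit.

How far have the bonds come? A word on terms: by bond order is meant the Wiberg bond order in the IAO basis, by charge the IAO charge, at B3LYP-D3(BJ)/def2-SVP. In these terms C2-C7 has covered 36% of the way to its product bond order at the transition state, and N3-C5 has covered 16% of the way to its product bond order. Across the pair, the two forming bonds have made 26% of their change in bond order on average. As to where the saddle point lies, the blind forecast that the transition state would be central does not hold: this is an early transition state.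

How high is the climb? For the energies, what follows is electronic energy at ωB97M-V/def2-TZVP on geometries from B3LYP-D3(BJ)/def2-SVP in the gas phase wherever nothing else is named, with each barrier counted from the separated molecules. The calculation gives a barrier in electronic energy above the separated molecules at ωB97M-V/def2-TZVP//B3LYP-D3(BJ)/def2-SVP in the gas phase that comes to 10.5 kcal/mol. For the height, the blind forecast of 19.0 kcal/mol for the barrier in electronic energy above the separated molecules at ωB97M-V/def2-TZVP//B3LYP-D3(BJ)/def2-SVP in the gas phase came out 8.5 kcal/mol too high.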